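`Br[C:5]#[N+:9][O-:7].C[C:8](C)=[N:3]C(F)(F)F`

What does one bromine atom on C5 do to a ring closure that makes two bonds in the same step? The bromo member of the pair is drawn as `Br[C:5]#[N+:9][O-:7].C[C:8](C)=[N:3]C(F)(F)F>>C[C:8]1(C)[O:7][N:9]=[C:5](Br)[N:3]1C(F)(F)F`. On the left stand `Br[C:5]#[N+:9][O-:7]`, with bromine on C5, and `C[C:8](C)=[N:3]C(F)(F)F`, which carries two methyl groups on C8 and a trifluoromethyl group on N3. The hydrogen member starts from `[CH:5]#[N+:9][O-:7]` and the same partner, and its product is `C[C:8]1(C)[O:7][N:9]=[CH:5][N:3]1C(F)(F)F`. The two reactions differ only in the group on C5. That carbon is one of the reacting atoms: it gains a bond to N3, while O7 gains a bond to C8. C5-N3 and O7-C8 are the new bonds, and they close a ring of five atoms: C5, N9, O7, C8 and N3. N3-C8 drops to a single bond, and C5-N9 is drawn triple on the left and double on the right.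

The exchange on C5 opens several questions. How high is the barrier in each member? How far has each new bond come at the transition state, and how evenly do the two change? Where does each reaction end?

Unless something else is named, an energy here is an electronic energy at ωB97M-V/def2-TZVP on geometries from B3LYP-D3(BJ)/def2-SVP in the gas phase, and a barrier is counted from the separated molecules. For the barrier itself, from the hydrogen member to the bromo member the barrier in electronic energy above the separated molecules at ωB97M-V/def2-TZVP//B3LYP-D3(BJ)/def2-SVP in the gas phase goes down by 3.5 kcal/mol, from 12.8 kcal/mol to 9.3 kcal/mol.

The transition state of each member is the next place to look. The bond orders are of Wiberg's kind, in the IAO basis, at B3LYP-D3(BJ)/def2-SVP. On its position along the path, the transition state is early in both members. The new bond that touches the varied group directly is C5-N3, and the question for it is what share of its change in bond order has been made at the saddle point. O7-C8 has no atom in common with C5-N3, and the same question goes to it. For these shares, the two members are about the same in the mean share of their change in bond order that the two forming bonds have made, the share of its change in bond order that C5-N3 has made and the share of its change in bond order that O7-C8 has made, all at the transition state. On the evenness of the two changes, the synchronicity at the transition state of the bromo member, 0.90, is larger than that at the transition state of the hydrogen member, 0.84.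

The bromine stays on C5 through the step, and the bromo member ends at `CC1(C)ON=C(Br)N1C(F)(F)F`. For the whole step, the reaction energy in electronic energy between the separate, relaxed molecules of the two sides at ωB97M-V/def2-TZVP//B3LYP-D3(BJ)/def2-SVP in the gas phase for the bromo member, -48.1 kcal/mol, is lower than that for the hydrogen member, -43.8 kcal/mol.

The barriers can also be read from the energies of the geometry calculation itself. There, the barrier in electronic energy above the separated molecules at B3LYP-D3(BJ)/def2-SVP in the gas phase for the hydrogen member, 8.8 kcal/mol, is higher than that for the bromo member, 5.0 kcal/mol.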